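Start at the reactant end of the path, where every bond still stands as drawn on the left of this scheme: `C[O:8][C:1][CH2:6]c1ccc([N+](=O)[O-])cc1>>C[O:8]/[CH:1]=[CH:6]\c1ccc([N+](=O)[O-])cc1`. On the left sits C1, a carbon with two bonds: one to O8, which carries a methyl group, and one to C6. C6 is a methylene carbon with two hydrogens, H6 among them, and it also carries a benzene ring with a nitro group at the position opposite. I read it the way I read any scheme on a whiteboard: I count what each carbon has on the left and what it has on the right.

On the right, C1 carries three partners: the former H6, O8 and C6. C6 has kept the ring and its other hydrogen, and H6 has moved away from it. Comparing the two sides, one bond forms, H6-C1, and one bond breaks, H6-C6. C6-C1 rises to a double bond. The methyl group, the ring and the nitro group keep the connections they have on the left, and the oxygen stays on C1.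

The step drawn here, read from left to right, is a 1,2-shift of hydrogen in a singlet carbene.

One atom moves, then, and H6 is the one to watch. What I want from the calculation is a place for the top of that move and a height for it. Some housekeeping for the numbers: energies are given in electronic energy at B3LYP-D3(BJ)/def2-SVP in the gas phase, unless something else is named, and a barrier is counted from the minimum at the reactant end of the path. The bond orders are of Wiberg's kind, in the IAO basis.

Where does the transition state lie? The transition state lies at 54% of the stretch of the path in which the bonds change. Look at H6, the atom shared there by C6 and C1: 54% into the stretch of the path in which the bonds change, the electronic energy at B3LYP-D3(BJ)/def2-SVP in the gas phase stands at 23.4 kcal/mol above the minimum at the reactant end of the path; H6-C1 is 1.33 Å long (bond order 0.44), H6-C6 is 1.33 Å long (0.47).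

How high is the climb from the reactant end? The calculation finds a 23.4 kcal/mol barrier in electronic energy above the minimum at the reactant end of the path at B3LYP-D3(BJ)/def2-SVP in the gas phase. Beside it stands a 25.1 kcal/mol barrier in electronic energy above the minimum at the reactant end of the path at ωB97M-V/def2-TZVP//B3LYP-D3(BJ)/def2-SVP in the gas phase.

How much of the bond change is done at that saddle point? The two forming and breaking bonds have made 48% of their change in bond order at the transition state, on average: by that measure (under 40% early, over 60% late) it is central; where it lies on the way, in per cent of the stretch, is another measure. The path runs in one stage.

Then look again at H6-C1, the new bond, and at H6-C6, the bond that breaks. 91% into the stretch of the path in which the bonds change, the electronic energy at B3LYP-D3(BJ)/def2-SVP in the gas phase stands at 1.4 kcal/mol below the minimum at the reactant end of the path; H6-C1 is 1.15 Å long (bond order 0.85), H6-C6 is 1.68 Å long (0.08). At 91% of that stretch the path is not yet at its end: the energy there lies 49.9 kcal/mol above the minimum at the product end of the path. The step as a whole comes to a -51.3 kcal/mol reaction energy in electronic energy between the minima at the two ends of the path at B3LYP-D3(BJ)/def2-SVP in the gas phase.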